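Before any number, what can be read off the drawing? Take `COc1ccc(/[CH:6]=[CH:2]/[CH2:9][O:7][CH:4]=[CH2:3])cc1`. C3 is the bare methylene end of a vinyl group, and its neighbour C4 carries O7. O7 leads on to C9, a methylene group attached to C2, and the double bond between C2 and C6 is drawn trans. C6 bears the para-methoxyphenyl ring, the only substituent other than hydrogen on this chain of six atoms.

What has to change? As drawn, the reaction is `COc1ccc(/[CH:6]=[CH:2]/[CH2:9][O:7][CH:4]=[CH2:3])cc1>>COc1ccc([C@@H:6]([CH2:3][CH:4]=[O:7])[CH:2]=[CH2:9])cc1`. C3-C6 forms and O7-C9 breaks. C4-O7 rises to a double bond, C9-C2 rises to a double bond, C3-C4 drops to a single bond and C2-C6 drops to a single bond. The result is an aldehyde in which C6 carries four different groups.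

Is there a fork at all, if the bonds are the same? There is, in shape. The atoms C3, C4, O7, C9, C2 and C6 form a ring of six atoms at the transition state, and that ring is a boat on one path and a chair on the other. As drawn, the boat path ends in `[CH2:9]=[CH:2][C@H:6]([CH2:3][CH:4]=[O:7])c1ccc(OC)cc1` and the chair path in `[CH2:9]=[CH:2][C@@H:6]([CH2:3][CH:4]=[O:7])c1ccc(OC)cc1`, but these two products are mirror images, and each path gives both equally from the achiral reactant.

What should one look for from the structures alone? The forecaster reasoned that the bare vinyl end would not tell the two shapes apart. It reasoned that the aryl group at C6 would sit pseudo-equatorial in the chair and stay clear of the changing bonds. It argued that the boat would push that group toward the flagpole region and eclipse the two partial bonds. It thought that the aryl group would help both paths by a similar amount and leave their order alone. The forecaster expected that the chair path would lie clearly below the boat path. It reasoned that the flat aryl group would make the gap somewhat narrower than in the unsubstituted system.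

Energies are given in electronic energy at ωB97M-V/def2-TZVP//B3LYP-D3(BJ)/def2-SVP in the gas phase and a barrier is counted from the reactant at its lowest located minimum, unless something else is named. The blind forecast that the chair path would have the lower barrier holds: the barrier in electronic energy above the reactant at its lowest located minimum at ωB97M-V/def2-TZVP//B3LYP-D3(BJ)/def2-SVP in the gas phase on the chair path, 33.2 kcal/mol, is lower than that on the boat path, 37.3 kcal/mol. On the size of the gap, the blind forecast of 4.0 kcal/mol for the gap by which the chair path would lie below the other, both barriers taken in electronic energy above the reactant at its lowest located minimum at ωB97M-V/def2-TZVP//B3LYP-D3(BJ)/def2-SVP in the gas phase, came out 0.1 kcal/mol too small, which counts as a hit. Taken path against path, the barrier in electronic energy above the reactant at its lowest located minimum at ωB97M-V/def2-TZVP//B3LYP-D3(BJ)/def2-SVP in the gas phase of the chair path lies 4.1 kcal/mol below that of the boat path, and the chair path is favoured over the boat path, of the paths computed.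

A sceptic wants the barriers from the geometry calculations as well. The barrier in electronic energy above the reactant at its lowest located minimum at B3LYP-D3(BJ)/def2-SVP in the gas phase on the chair path, 27.8 kcal/mol, is lower than that on the boat path, 30.7 kcal/mol. What about the two ends of the paths? The reaction energy in electronic energy between the reactant and the product, each at its lowest located minimum at ωB97M-V/def2-TZVP//B3LYP-D3(BJ)/def2-SVP in the gas phase on the boat path, -13.1 kcal/mol, and that on the chair path, -13.1 kcal/mol, are about the same.

What has to be known next is how the two transition states are built. Charges are IAO charges and bond orders are Wiberg bond orders in the IAO basis, at B3LYP-D3(BJ)/def2-SVP. The boat path comes to 2.49 Å for C3-C6 and 2.08 Å for O7-C9 at the boat transition state, and at the boat transition state, O7-C9 is further along than C3-C6. The chair path comes to 2.40 Å for C3-C6 and 2.01 Å for O7-C9 at the chair transition state, and O7-C9 is further along than C3-C6 at the chair transition state. Where on the path do these structures stand? The transition state is central in both paths.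

Do the charges separate the paths? The two paths are about the same in the charge on O7, the charge on C9 and the charge on C6, all at the transition state. At C3 the two paths show C3 with a charge of -0.34 e at the boat transition state and C3 with a charge of -0.32 e at the chair transition state.

And the C3-C6 distance at the transition state: does the barrier go along with it?

In this pair the lower barrier in electronic energy above the reactant at its lowest located minimum at ωB97M-V/def2-TZVP//B3LYP-D3(BJ)/def2-SVP in the gas phase goes with the shorter C3-C6 distance at the transition state.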